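`C[C@:9]12C[C@@H](C=O)[C@H:1]([CH:7]=[N:5]1)[N:4]=[N:8]2`

Read the drawing first. C9 carries a methyl group, and it is bonded to the imine nitrogen N5, to a ring methylene and to N8 of the azo bridge. C1 carries one hydrogen, and it is bonded to the imine carbon C7, to N4 of the same bridge and to the ring carbon that holds the aldehyde group. The six-membered ring runs through C9, N5, C7, C1 and those two remaining carbons, and the two nitrogens N4 and N8 span it from C1 to C9. The reaction as drawn is `C[C@:9]12C[C@@H](C=O)[C@H:1]([CH:7]=[N:5]1)[N:4]=[N:8]2>>C[C:9]1=[N:5][CH:7]=[CH:1][C@H](C=O)C1.[N:4]#[N:8]`. As drawn, from left to right, this step is a retro-Diels-Alder loss of dinitrogen from the bicyclic adduct of an azine and an alkene. The two bonds that break are C9-N8 and N4-C1; the bridge leaves as `N#N` and the ring remains as `C[C:9]1=[N:5][CH:7]=[CH:1][C@H](C=O)C1`. In the drawn products C9-N5 rises to a double bond, C1-C7 rises to a double bond, N4-N8 rises to a triple bond and C7-N5 drops to a single bond.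

The forecaster reasoned that C9 should let go of nitrogen first because its extra alkyl substitution and the neighbouring imine should stabilise what builds there. It expected N4-C1 to follow in the same barrier, and it pictured a path in two stages through one transition state. The forecaster expected that transition state roughly midway. The forecaster reasoned that the barrier should mainly pay for stretching two carbon-nitrogen bonds before the new bonds develop.

What follows is electronic energy at B3LYP-D3(BJ)/def2-SVP in the gas phase wherever nothing else is named, with each barrier counted from the minimum at the reactant end of the path. Charges are IAO charges and bond orders are Wiberg bond orders in the IAO basis. For C9-N8 and N4-C1, at 24% of the stretch of the path in which the bonds change the electronic energy at B3LYP-D3(BJ)/def2-SVP in the gas phase is 6.7 kcal/mol above the minimum at the reactant end of the path, with C9-N8 at 1.77 Å (bond order 0.60), N4-C1 at 1.83 Å (0.60).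

Where does the transition state lie? The transition state lies at 26% of the stretch of the path in which the bonds change. The blind forecast that the transition state would be central does not hold: judged by how far the bond changes have come at the transition state, 37% on average (under 40% early, over 60% late), the transition state is early; the per cent of the stretch says where it lies on the way, which is another measure.

For the climb to the transition state, the calculation gives a 10.2 kcal/mol barrier in electronic energy above the minimum at the reactant end of the path at ωB97M-V/def2-TZVP//B3LYP-D3(BJ)/def2-SVP in the gas phase. The path's own figure is a 6.7 kcal/mol barrier in electronic energy above the minimum at the reactant end of the path at B3LYP-D3(BJ)/def2-SVP in the gas phase. The blind forecast of 34.0 kcal/mol for the barrier in electronic energy above the minimum at the reactant end of the path at B3LYP-D3(BJ)/def2-SVP in the gas phase lies 27.3 kcal/mol over the calculated value.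

Do C9-N8 and N4-C1 change together or one after the other? N4-C1 and C9-N8 are about equally far along at the transition state. Along the path, C9-N8 is half changed at 35% of the stretch of the path in which the bonds change, and N4-C1 is half changed at 33% of that stretch. As to the sequence, the blind forecast that C9-N8 would change before N4-C1 along the path stays open: the calculation does not settle it. The forecast that the path would run in two stages does not hold: the path has a single stage.

Turning again to C9-N8 and N4-C1, at 51% of the stretch of the path in which the bonds change the electronic energy at B3LYP-D3(BJ)/def2-SVP in the gas phase is 2.0 kcal/mol below the minimum at the reactant end of the path, with C9-N8 at 2.03 Å (bond order 0.26), N4-C1 at 2.10 Å (0.25). At 51% of that stretch the path is not yet at its end: the energy there lies 35.0 kcal/mol above the minimum at the product end of the path. The whole step has a reaction energy of -37.0 kcal/mol in electronic energy between the minima at the two ends of the path at B3LYP-D3(BJ)/def2-SVP in the gas phase.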